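The structures as drawn come first: `c1(ccc2n[c:2]([O-:7])ccc2c1)-c1ccc(nc1)C.C[CH2:5][Br:3]>>c1cc(cc2c1n[c:2](cc2)[O:7][CH2:5]C)-c1ccc(C)nc1.[Br-:3]`. In the substrate, O7 carries the formal negative charge and sits on C2, a ring carbon bonded to the ring nitrogen. In the bromoethane, C5 is a methylene carbon bearing a methyl group and Br3. The drawing shows a substitution of halide by an aryloxide. What has to change? O7-C5 forms and C5-Br3 breaks; in the products O7 bears an ethyl group and bromine is a bromide ion.

What could one expect from these groups alone? The forecaster reasoned that the charge on O7 was shared with the ring nitrogen and the fused rings. It reasoned that some of this sharing would be given up as charge flowed toward bromine. That loss should add to the barrier. The methyl group on C5 should add to it too, while bromide as a good leaving group should ease it. For the geometry, a naked anion attacking a good leaving group should give a fairly early transition state. The forecaster reasoned that a delocalised nucleophile would keep O7-C5 long there.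

What must be known next is how far apart the atoms stand. As reference lengths, the calculation shows C5-Br3 measuring 1.98 Å at the reactant end and O7-C5 at 1.46 Å at the product end. The saddle point has 2.06 Å for O7-C5 and 2.46 Å for C5-Br3 at the transition state. On the forming bond, the guess of 2.03 Å for O7-C5 lay 0.03 Å too short. The forecast of 2.35 Å for C5-Br3 lay 0.11 Å too short.

How much bonding do those distances carry? GFN2-xTB provided charges and Wiberg bond orders. The saddle point carries an O7-C5 bond order of 0.30 in the transition state and a C5-Br3 bond order of 0.53. The other bond at O7 deserves a look as well, and the calculation finds a C2-O7 bond order of 1.40.

How high, then, is the barrier? The zero is the partners' complex, in gas-phase electronic energy, save where noted. The source of the structures and energies is a neural network potential, OrbMol v2. For this step the computation finds a barrier of 14.5 kcal/mol. The blind forecast of 14.0 kcal/mol for the barrier ended up 0.5 kcal/mol too low. The barrier rests on one initial conformer. The potential mimics ωB97M-V in def2-TZVPD.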